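Structures first, as drawn: `[CH:9]#[N+:3][NH-:8].COC(=O)c1ccc([C:4]#[C:7]C)cc1>>COC(=O)c1ccc(-[c:4]2[nH:8][n:3][cH:9][c:7]2C)cc1`. C4 carries the aryl ring that bears the ester group, and C7 carries the methyl group. C9 and N8 each carry one hydrogen. N3 stands between them with the formal positive charge, and N8 has the formal negative one. C9-C7 and N8-C4 are the new bonds. The ring that closes holds five atoms: C4, N8, N3, C9 and C7.

As drawn, from left to right, this step is a 1,3-dipolar cycloaddition of a nitrile imine to an alkyne.

The forecaster reasoned that the dipole would react mostly by donating into the alkyne. It reasoned that the ester on the aryl ring should lower the acceptor orbital of the triple bond. The forecaster judged that substituents on both alkyne carbons should raise the barrier somewhat. It thought that the small, reactive dipole should still keep the barrier down. For the reaction energy, the forecaster reasoned that two pi bonds should become two sigma bonds, and that the new ring should add to the release. It expected the reactive dipole to give up its stored energy as well.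

Now to the calculation, and the first question is how high the saddle point stands. Energies are given in electronic energy at ωB97M-V/def2-TZVP//B3LYP-D3(BJ)/def2-SVP in the gas phase and a barrier is counted from the separated molecules, unless something else is named. The calculation arrives at a barrier of 10.9 kcal/mol in electronic energy above the separated molecules at ωB97M-V/def2-TZVP//B3LYP-D3(BJ)/def2-SVP in the gas phase. The blind forecast of 11.5 kcal/mol for the barrier in electronic energy above the separated molecules at ωB97M-V/def2-TZVP//B3LYP-D3(BJ)/def2-SVP in the gas phase proved 0.6 kcal/mol too high, which counts as a hit.

That figure is bare electronic energy. Next I go through the other kinds of energy for one and the same saddle point. Zero-point energy is the vibrational energy that a molecule keeps even in its lowest state. Including it, the step shows a barrier of 12.0 kcal/mol in electronic energy with zero-point energy above the separated molecules at ωB97M-V/def2-TZVP//B3LYP-D3(BJ)/def2-SVP in the gas phase. Enthalpy gives a barrier of 11.5 kcal/mol in enthalpy above the separated molecules at ωB97M-V/def2-TZVP//B3LYP-D3(BJ)/def2-SVP in the gas phase. Free energy comes next, with a barrier of 24.4 kcal/mol in free energy (harmonic, 1 atm) above the separated molecules at ωB97M-V/def2-TZVP//B3LYP-D3(BJ)/def2-SVP in the gas phase. With the low modes after Grimme, the saddle point shows a barrier of 24.4 kcal/mol in free energy (low modes after Grimme, 1 atm) above the separated molecules at ωB97M-V/def2-TZVP//B3LYP-D3(BJ)/def2-SVP in the gas phase. Moving the standard state, the harmonic treatment gives a barrier of 22.6 kcal/mol in free energy (harmonic, 1 M) above the separated molecules at ωB97M-V/def2-TZVP//B3LYP-D3(BJ)/def2-SVP in the gas phase. The Grimme treatment at that standard state gives a barrier of 22.5 kcal/mol in free energy (low modes after Grimme, 1 M) above the separated molecules at ωB97M-V/def2-TZVP//B3LYP-D3(BJ)/def2-SVP in the gas phase.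

Now the starting point of the count. The two partners can first form a complex, and that minimum at the reactant end of the path is a zero of its own. From there the calculation has a barrier of 14.9 kcal/mol in electronic energy above the complex of the two partners at ωB97M-V/def2-TZVP//B3LYP-D3(BJ)/def2-SVP in the gas phase. The harmonic free energy from that zero comes to a barrier of 17.9 kcal/mol in free energy (harmonic, 1 atm) above the complex of the two partners at ωB97M-V/def2-TZVP//B3LYP-D3(BJ)/def2-SVP in the gas phase. The Grimme treatment from that zero comes to a barrier of 16.6 kcal/mol in free energy (low modes after Grimme, 1 M) above the complex of the two partners at ωB97M-V/def2-TZVP//B3LYP-D3(BJ)/def2-SVP in the gas phase. Counted from the complex of the two partners the barrier in electronic energy at B3LYP-D3(BJ)/def2-SVP in the gas phase is 6.1 kcal/mol higher than counted from the separated molecules. The depth of the complex is no sharp number here: in a double-zeta basis close partners borrow each other's basis functions, and that lowers both the complex and the transition state by a few kcal/mol against the separated molecules.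

Last, where the step leads. The path ends with a reaction energy that comes to -100.1 kcal/mol in electronic energy between the minima at the two ends of the path at B3LYP-D3(BJ)/def2-SVP in the gas phase. The step has a reaction energy that comes to -103.7 kcal/mol in electronic energy between the minima at the two ends of the path at ωB97M-V/def2-TZVP//B3LYP-D3(BJ)/def2-SVP in the gas phase. It also has a reaction energy that comes to -107.7 kcal/mol in electronic energy between the separate, relaxed molecules of the two sides at ωB97M-V/def2-TZVP//B3LYP-D3(BJ)/def2-SVP in the gas phase. The blind forecast of -70.0 kcal/mol for the reaction energy in electronic energy between the separate, relaxed molecules of the two sides at ωB97M-V/def2-TZVP//B3LYP-D3(BJ)/def2-SVP in the gas phase proved 37.7 kcal/mol too high.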